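In `C[N:5](C)[C@H:4](N)[CH2:6][O:3]N>>C[N:5](C)[CH2:6][C@H:4](N)[O:3]N` two bonds have to be made and two broken: C6-N5 forms, C4-O3 forms, C6-O3 breaks and C4-N5 breaks. A class here gathers steps in which the same bonds change; in this step a carbon-nitrogen bond forms, a carbon-oxygen bond forms, a carbon-nitrogen bond breaks and a carbon-oxygen bond breaks; its fellow members are steps that start from one molecule, from two public data sets, recomputed here. In the steps of one class the same bonds change and the same ones share an atom; the members have at most 10 non-hydrogen atoms. The reactant `C[N:5](C)[C@H:4](N)[CH2:6][O:3]N` is an open chain built on two bonded carbons, C4 and C6. C4 is a stereocentre and bears a hydrogen, a primary amino group and N5, so two nitrogens stand on that one carbon. N5 is the nitrogen of a dimethylamino group: besides C4 it holds two methyl groups and no hydrogen. C6 is a methylene carbon whose remaining bond goes to O3. O3 is in turn bonded to a terminal amino group, giving an aminooxy group in which oxygen and nitrogen are directly joined. The two atoms that change carbons, N5 and O3, start on neighbouring carbons, one on each. At the saddle point the reacting atoms form a ring of four atoms. New in the product `C[N:5](C)[CH2:6][C@H:4](N)[O:3]N` are the links from C6 to N5 and from C4 to O3: C6 now bears the dimethylamino group, and C4 bears the aminooxy group beside its hydrogen and primary amino group. The geometries come from B3LYP-D3(BJ)/def2-SVP; the barriers, electronic energies in the gas phase, count from the minimum at the reactant end of the path. 72.2 kcal/mol at B3LYP-D3(BJ)/def2-SVP, 75.8 kcal/mol at ωB97M-V/def2-TZVP: this step's barrier moves by +3.6 kcal/mol between the two. The 107 steps of its class computed alike show +1.4 kcal/mol in the median for that change, eight of ten between -1.9 kcal/mol and +6.9 kcal/mol: this step lies inside that span. Here the allowance outweighs the class's median move, +1.4 kcal/mol; for a next step of this class computed alike, add the class's median to its barrier at B3LYP-D3(BJ)/def2-SVP and allow 5.5 kcal/mol either way for the barrier at ωB97M-V/def2-TZVP: in the class itself that held for eight of ten or more of the steps. Taken as it is, this step's barrier at B3LYP-D3(BJ)/def2-SVP misses the one at ωB97M-V/def2-TZVP by 3.6 kcal/mol; once the median is added the distance is 2.2 kcal/mol (the sum: 73.6 kcal/mol): within the allowance. This step is itself among the 107 steps counted.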